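`C[SiH:7](C)[C@@H:8]1[CH:2]=[CH:5][CH:3]=[C:4]1c1ccc(Br)cc1`

The bonds to name here are Si7-C4, which forms, and Si7-C8, which breaks, and this is the whole step as drawn: `C[SiH:7](C)[C@@H:8]1[CH:2]=[CH:5][CH:3]=[C:4]1c1ccc(Br)cc1>>C[SiH:7](C)[C@:4]1(c2ccc(Br)cc2)[CH:8]=[CH:2][CH:5]=[CH:3]1`. What are you looking at? The reactant is a five-membered carbon ring, and going round it you meet C8, C2, C5, C3 and C4, with C4 joined back to C8. C8 is the one saturated ring carbon: it carries a hydrogen and the dimethylsilyl group. C4 carries the para-bromophenyl group and has no hydrogen. Where does the silicon end up? On C4, the ring neighbour of C8. Silicon keeps its own hydrogen and its two methyl groups, so the whole dimethylsilyl group changes carbon in this step. Now look at C4 in the product, `C[SiH:7](C)[C:4]1(c2ccc(Br)cc2)[CH:8]=[CH:2][CH:5]=[CH:3]1`: it bears silicon, the bromophenyl group and two ring carbons, four single bonds in all, and it has become the saturated ring carbon. C8 keeps its hydrogen. What has to happen to the double bonds? The reactant has two of them and the product has two, but they are different ones. C4-C3 drops to a single bond, and C5-C2 drops to a single bond. C8-C2 rises to a double bond, and C3-C5 rises to a double bond. So the product ring again has five carbons and two double bonds, and each of the four carbons other than C4 bears a hydrogen. How high is the barrier for this transfer of silicon?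

No structure was relaxed in a solvent: each number there rests on single points at the gas-phase geometries and is set against the gas phase; energies are electronic, at B3LYP-D3(BJ)/def2-SVP, the barrier counted from the minimum at the reactant end of the path; 0.5 kcal/mol or less counts as about the same. The calculation finds a barrier of 16.4 kcal/mol in the gas phase for the path from the reactant to the product. The saddle point on this path links the structure with silicon on C8 to the structure with silicon on C4. In acetonitrile the conductor-like model lowers the barrier by 0.2 kcal/mol and SMD lowers it by 0.2 kcal/mol: both count as about the same as in the gas phase. The bromine stays on its phenyl ring across the whole step. In toluene the conductor-like model lowers the barrier by 0.1 kcal/mol and SMD leaves it unchanged to the tenth of a kcal/mol: both count as about the same as in the gas phase. The two methyl groups stay on silicon as well. Between the two solvents in the conductor-like model the barrier differs by 0.1 kcal/mol, which counts as about the same. Charges are IAO charges. The labelled atoms are the silicon Si7 and the five ring carbons C8, C2, C5, C3 and C4: Si7-C4 forms, Si7-C8 breaks, C8-C2 and C3-C5 rise to double bonds, and C4-C3 and C5-C2 drop to single bonds. The labelled atoms bear about as much charge, whatever its sign, at the transition state as at the reactant end of the path. Take 100 steps computed alike whose labelled atoms bear about as much charge, signs aside, at the transition state: acetonitrile in the conductor-like model lowers the barrier in 46 of them, leaves it about the same in 36 and raises it in 18; this step is among the 36 with about the same barrier; in SMD acetonitrile leaves this step's barrier about the same.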